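For the reaction `C[C@H:1]([C@H](C#N)[CH3:4])[OH:2]>>C[C@@H:1]1[C@H](C#N)[CH2:4]1.[OH2:2]`, how high is the barrier, and what does the transition state look like?

The forecaster could see these structures, the bonds that change, the level and the medium, but it could see no number from the calculation. In the drawn reactant C1 carries O2 and a methyl group, and it is joined to a central carbon that carries the cyano group and the methyl carbon C4. Two bonds break, C4-H4 and C1-O2, and two bonds form, C1-C4 and O2-H4, so the products are a three-membered ring and a molecule of water.

The forecaster pictured a tight cyclic arrangement that would force the changing bonds into very unfavorable angles. It reasoned that hydroxide would be a poor leaving group and that a methyl hydrogen would be a poor proton donor. The forecaster judged that neither substituent would help much. The forecaster concluded that all of this would drive the barrier up. It expected O2-H4 to be somewhat longer than a formed bond. The forecaster reasoned that C1-C4 should still be long, since the ring bond would form only after the carbon-oxygen bond was largely gone. The forecaster concluded that bond breaking would be advanced and that bond making would not, and that the transition state would be central overall.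

How high is the climb? Unless something else is named, an energy here is an electronic energy at B3LYP-D3(BJ)/def2-SVP in the gas phase, and a barrier is counted from the minimum at the reactant end of the path. The calculation gives a 97.1 kcal/mol barrier in electronic energy above the minimum at the reactant end of the path at B3LYP-D3(BJ)/def2-SVP in the gas phase. The blind forecast of 78.0 kcal/mol for the barrier in electronic energy above the minimum at the reactant end of the path at B3LYP-D3(BJ)/def2-SVP in the gas phase was 19.1 kcal/mol too low. For the step as drawn, the computed energies also yield a 21.4 kcal/mol reaction energy in electronic energy between the minima at the two ends of the path at B3LYP-D3(BJ)/def2-SVP in the gas phase.

Next comes the geometry, where the reacting atoms form a ring of four atoms. The closed ring has C1-C4 at 1.50 Å at the product end of the path, and the optimised saddle point has C1-C4 at 2.27 Å at the transition state. The forecast of 2.15 Å for C1-C4 was 0.12 Å too short, which counts as a hit. The finished water molecule carries O2-H4 at 0.97 Å at the product end of the path, and the saddle point carries O2-H4 at 1.10 Å at the transition state. The forecast of 1.30 Å for O2-H4 was 0.20 Å too long. The two breaking bonds begin from C4-H4 at 1.10 Å at the reactant end of the path and C1-O2 at 1.41 Å. They then arrive at C4-H4 at 1.57 Å at the transition state and C1-O2 at 2.14 Å.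

Which motions make up the crossing of the saddle point? The structure there has a single imaginary frequency of 1244i cm-1. Of the stretching of the four forming and breaking bonds in the imaginary mode, C4-H4 makes up 56%, and of the stretching of the four forming and breaking bonds in the imaginary mode, O2-H4 makes up 42%. Of the stretching of the four forming and breaking bonds in the imaginary mode, C1-O2 makes up 1%, and of the stretching of the four forming and breaking bonds in the imaginary mode, C1-C4 makes up 0%.

What do the electrons show at this point? Bond orders are Wiberg bond orders in the IAO basis and charges are IAO charges. The forming bonds stand at a C1-C4 bond order of 0.29 at the transition state and an O2-H4 bond order of 0.54. The breaking bonds stand at a C4-H4 bond order of 0.33 and a C1-O2 bond order of 0.39. The moving hydrogen carries 0.13 e on H4 at the reactant end of the path and 0.28 e on H4 at the transition state. The oxygen carries -0.53 e on O2 at the reactant end of the path and -0.63 e on O2 at the transition state.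

How far has each bond come? C1-C4 has made 29% of its change in bond order, and O2-H4 has made 61% of its change in bond order. C4-H4 has made 65% of its change in bond order, and C1-O2 has made 61% of its change in bond order. On average the four forming and breaking bonds stand at 54% of their change in bond order, and the calculation adds a synchronicity of 0.84 at the transition state. Along the path C4-H4 and O2-H4 change together, and along the path the bonds change in one stage. The blind forecast that the transition state would be central holds: the saddle point is central.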